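`O=[N+]([O-])[C:4]1=[CH:6][C:5](=O)[CH2:3]1`

The bond that has to break is C5-C3, and no bond forms, in the step `O=[N+]([O-])[C:4]1=[CH:6][C:5](=O)[CH2:3]1>>O=[N+]([O-])[C:4]([CH:6]=[C:5]=O)=[CH2:3]`. The step drawn here, read from left to right, is an electrocyclic ring opening of a cyclobutenone to a vinylketene. I start with what the drawing gives me. The left-hand structure is a four-membered ring ketone with a nitro group and one ring double bond. The nitro group stands on C4, which is doubly bonded to C6 and singly bonded to C3. C5 is the carbonyl carbon and C3 is the ring methylene, so the bond that has to go joins the carbonyl carbon to the methylene carbon.

Other bonds change as well. C6-C4 drops to a single bond. C5-C6 rises to a double bond, and C4-C3 does the same. On the right-hand side, C5 is doubly bonded to both C6 and its oxygen, while C4 keeps the nitro group and gains a methylene end at C3. The ring is gone and the chain is open.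

That drawing leaves plenty to ask. How far has C5-C3 stretched at the transition state? Where does that point lie between the two structures? Have the neighbouring bonds moved with it? Does charge build up at either end of the breaking bond? And what does the whole thing cost?

Start with the stretch. The optimised structures have a C5-C3 distance of 1.57 Å at the reactant end of the path and a C5-C3 distance of 2.08 Å at the transition state. For the electronic side of the story, by bond order is meant the Wiberg bond order in the IAO basis, by charge the IAO charge, at B3LYP-D3(BJ)/def2-SVP. The breaking bond appears there as C5-C3 with a bond order of 0.46 at the transition state. C5-C3 stands at 54% of its change in bond order. Between the two ends of the path, the transition state is central. The neighbouring bonds at that same point show C5-C6 with a bond order of 1.28 at the transition state, C4-C3 with a bond order of 1.30 and C6-C4 with a bond order of 1.44.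

Now the two carbons that are pulling apart. The carbonyl end appears as C5 with a charge of 0.39 e at the reactant end of the path, and then as C5 with a charge of 0.41 e at the transition state. The methylene end appears as C3 with a charge of -0.30 e at the reactant end of the path, and then as C3 with a charge of -0.36 e at the transition state.

That brings me to the question a chemist planning around this ring cares about, the cost. For the energies, the setting, unless another is named: free energy (low modes after Grimme, 1 M), ωB97X-D/def2-TZVP//B3LYP-D3(BJ)/def2-SVP, the gas phase, with a barrier measured from the minimum at the reactant end of the path. The path has a single stage. The ring opening faces a barrier that comes to 25.0 kcal/mol in free energy (low modes after Grimme, 1 M) above the minimum at the reactant end of the path at ωB97X-D/def2-TZVP//B3LYP-D3(BJ)/def2-SVP in the gas phase. The open-chain product `C=C(C=C=O)[N+](=O)[O-]` closes the step with a -7.5 kcal/mol reaction energy in free energy (low modes after Grimme, 1 M) between the minima at the two ends of the path at ωB97X-D/def2-TZVP//B3LYP-D3(BJ)/def2-SVP in the gas phase.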